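Let us put the step on the board: `[CH:7]#[N+:1][O-:4].C/[CH:3]=[N:5]/c1ccc(F)cc1>>C[C@@H:3]1[O:4][N:1]=[CH:7][N:5]1c1ccc(F)cc1`. Two bonds have to be made, C7-N5 and O4-C3, and no bond breaks outright as drawn. C7-N1 is drawn triple on the left and double on the right, and N5-C3 drops to a single bond. C3, O4, N1, C7 and N5 end up in a five-membered ring, with the methyl group on C3 and the fluorophenyl ring on N5. As drawn, from left to right, this step is a 1,3-dipolar cycloaddition of a nitrile oxide to an imine.

One saddle point lies between these two sides, and we want to say how high it is. Which number do we mean by the barrier? How far does that number move with the kind of energy, with the level and with the medium?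

What follows is electronic energy at ωB97M-V/def2-TZVP on geometries from B3LYP-D3(BJ)/def2-SVP in the gas phase, with each barrier counted from the separated molecules, wherever nothing else is named. We start with the bare electronic energy, where the calculation gives an 11.6 kcal/mol barrier at ωB97M-V/def2-TZVP//B3LYP-D3(BJ)/def2-SVP in the gas phase, in electronic energy, above the separated molecules. Zero-point energy comes in next, and with it we write a 13.1 kcal/mol barrier at ωB97M-V/def2-TZVP//B3LYP-D3(BJ)/def2-SVP in the gas phase, in electronic energy with zero-point energy, above the separated molecules. For the enthalpy we write a 12.2 kcal/mol barrier at ωB97M-V/def2-TZVP//B3LYP-D3(BJ)/def2-SVP in the gas phase, in enthalpy, above the separated molecules.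

The free energy of activation is the difference in free energy between the saddle point and the separated reactants at a given temperature and standard state, the quantity that enters the rate constant. We can now place a 24.2 kcal/mol barrier at ωB97M-V/def2-TZVP//B3LYP-D3(BJ)/def2-SVP in the gas phase, in free energy (harmonic, 1 atm), above the separated molecules on the board. Changing the treatment of the low modes takes us to a 24.6 kcal/mol barrier at ωB97M-V/def2-TZVP//B3LYP-D3(BJ)/def2-SVP in the gas phase, in free energy (low modes after Grimme, 1 atm), above the separated molecules. Changing the standard state, with the harmonic treatment back in place, takes us to a 22.3 kcal/mol barrier at ωB97M-V/def2-TZVP//B3LYP-D3(BJ)/def2-SVP in the gas phase, in free energy (harmonic, 1 M), above the separated molecules. Both changes at once leave a 22.7 kcal/mol barrier at ωB97M-V/def2-TZVP//B3LYP-D3(BJ)/def2-SVP in the gas phase, in free energy (low modes after Grimme, 1 M), above the separated molecules on the board.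

Now we hold the geometries still and change the method of the energy evaluation. Level after level on the same structures (the saddle point and the minima on both sides, from B3LYP-D3(BJ)/def2-SVP), the barrier in electronic energy above the separated molecules in the gas phase reads 8.0 kcal/mol at B3LYP-D3(BJ)/def2-SVP, 6.3 kcal/mol at B3LYP-D3(BJ)/6-31G(d), 10.5 kcal/mol at PBE0-D3(BJ)/def2-TZVP, 11.8 kcal/mol at ωB97X-D/6-311+G(d,p) and 11.6 kcal/mol at ωB97M-V/def2-TZVP. Each one can also stand against the level that produced the geometries, and we take them one by one. Set against B3LYP-D3(BJ)/def2-SVP, B3LYP-D3(BJ)/6-31G(d)//B3LYP-D3(BJ)/def2-SVP lowers the barrier, counted from the separated molecules, by 1.7 kcal/mol; both barriers are in electronic energy in the gas phase. Then, set against B3LYP-D3(BJ)/def2-SVP, PBE0-D3(BJ)/def2-TZVP//B3LYP-D3(BJ)/def2-SVP raises the barrier, counted from the separated molecules, by 2.5 kcal/mol; both barriers are in electronic energy in the gas phase. And set against B3LYP-D3(BJ)/def2-SVP, ωB97X-D/6-311+G(d,p)//B3LYP-D3(BJ)/def2-SVP raises the barrier, counted from the separated molecules, by 3.8 kcal/mol; both barriers are in electronic energy in the gas phase.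

The medium remains, and we go through the continuum models one at a time. Going from the gas phase to a conductor-like polarizable continuum model of acetonitrile at B3LYP-D3(BJ)/def2-SVP, in electronic energy, raises the barrier, counted from the separated molecules, by 2.4 kcal/mol. Next, going from the gas phase to the SMD (solvation model based on density) continuum model of acetonitrile at B3LYP-D3(BJ)/def2-SVP, in electronic energy, raises the barrier, counted from the separated molecules, by 1.6 kcal/mol. Then, going from the gas phase to a conductor-like polarizable continuum model of toluene at B3LYP-D3(BJ)/def2-SVP, in electronic energy, raises the barrier, counted from the separated molecules, by 1.3 kcal/mol. And going from the gas phase to the SMD (solvation model based on density) continuum model of toluene at B3LYP-D3(BJ)/def2-SVP, in electronic energy, moves the barrier, counted from the separated molecules, by 0.7 kcal/mol: the two values count as about the same.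

Where does the step lead? The step has a -32.7 kcal/mol reaction energy at B3LYP-D3(BJ)/def2-SVP in the gas phase, in electronic energy, between the minima at the two ends of the path. It shows a -37.7 kcal/mol reaction energy at ωB97M-V/def2-TZVP//B3LYP-D3(BJ)/def2-SVP in the gas phase, in electronic energy, between the minima at the two ends of the path.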